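Two bonds have to be made in `C[C:9](C)=[S+:3][O-:1].C[C:2]#[C:7]Br>>C[C:9]1(C)[S:3][O:1][C:7](Br)=[C:2]1C`: C9-C2 and O1-C7. C9 is the carbon that carries two methyl groups and is joined to sulfur, and C2 is the alkyne carbon that carries a methyl group. O1 is the oxygen on S3, with a formal negative charge, and C7 is the alkyne carbon that carries bromine. No bond is drawn as broken. C9-S3 drops to a single bond, and C2-C7, drawn triple on the left, is drawn double on the right. The formal charges on S3 and O1 are gone from the drawn product, in which C9, S3, O1, C7 and C2 close a five-membered ring, with bromine on C7 and a methyl group on C2. The step drawn here, read from left to right, is a 1,3-dipolar cycloaddition of a sulfine (a thiocarbonyl oxide) to an alkyne.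

The saddle point and the minima on both sides were optimised at B3LYP-D3(BJ)/def2-SVP in gas phase. At the saddle point the reacting atoms form a ring of five atoms. Every further level in this account is a single point on those geometries. How high is the barrier of this step, what is its reaction energy, and how far does each number differ from one level to the next? Barriers are counted from the separated molecules; unless something else is named they are given in electronic energy, in the gas phase, at B3LYP-D3(BJ)/def2-SVP. The calculation gives a barrier in electronic energy above the separated molecules at B3LYP-D3(BJ)/def2-SVP in the gas phase that comes to 16.9 kcal/mol. For the step as a whole it gives a -60.1 kcal/mol reaction energy in electronic energy between the separate, relaxed molecules of the two sides at B3LYP-D3(BJ)/def2-SVP in the gas phase.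

The first of the other levels is B3LYP/def2-SVP. The step now has a barrier in electronic energy above the separated molecules at B3LYP/def2-SVP//B3LYP-D3(BJ)/def2-SVP in the gas phase that comes to 26.2 kcal/mol, and beside it stands a -51.2 kcal/mol reaction energy in electronic energy between the separate, relaxed molecules of the two sides at B3LYP/def2-SVP//B3LYP-D3(BJ)/def2-SVP in the gas phase. Going from B3LYP-D3(BJ)/def2-SVP to B3LYP/def2-SVP//B3LYP-D3(BJ)/def2-SVP, in electronic energy in the gas phase, raises the barrier, counted from the separated molecules, by 9.4 kcal/mol.

What does another basis set give under the functional of the geometry's own level? The step carries a barrier in electronic energy above the separated molecules at B3LYP-D3(BJ)/6-31G(d)//B3LYP-D3(BJ)/def2-SVP in the gas phase that comes to 16.1 kcal/mol, together with a -60.1 kcal/mol reaction energy in electronic energy between the separate, relaxed molecules of the two sides at B3LYP-D3(BJ)/6-31G(d)//B3LYP-D3(BJ)/def2-SVP in the gas phase. Going from B3LYP-D3(BJ)/def2-SVP to B3LYP-D3(BJ)/6-31G(d)//B3LYP-D3(BJ)/def2-SVP, in electronic energy in the gas phase, moves the barrier, counted from the separated molecules, by 0.8 kcal/mol, which counts as about the same.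

A second functional comes next, first with the basis set of the geometry's own level and then with another one. With the first of these pairings the step has a barrier in electronic energy above the separated molecules at PBE0-D3(BJ)/def2-SVP//B3LYP-D3(BJ)/def2-SVP in the gas phase that comes to 17.1 kcal/mol and a -66.2 kcal/mol reaction energy in electronic energy between the separate, relaxed molecules of the two sides at PBE0-D3(BJ)/def2-SVP//B3LYP-D3(BJ)/def2-SVP in the gas phase. Going from B3LYP-D3(BJ)/def2-SVP to PBE0-D3(BJ)/def2-SVP//B3LYP-D3(BJ)/def2-SVP, in electronic energy in the gas phase, moves the barrier, counted from the separated molecules, by 0.2 kcal/mol, which counts as about the same. The second pairing brings a barrier in electronic energy above the separated molecules at PBE0-D3(BJ)/def2-TZVP//B3LYP-D3(BJ)/def2-SVP in the gas phase that comes to 23.7 kcal/mol and a -50.6 kcal/mol reaction energy in electronic energy between the separate, relaxed molecules of the two sides at PBE0-D3(BJ)/def2-TZVP//B3LYP-D3(BJ)/def2-SVP in the gas phase. Going from B3LYP-D3(BJ)/def2-SVP to PBE0-D3(BJ)/def2-TZVP//B3LYP-D3(BJ)/def2-SVP, in electronic energy in the gas phase, raises the barrier, counted from the separated molecules, by 6.8 kcal/mol.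

What remains is a third functional, used with that second basis set. The saddle point now stands at a barrier in electronic energy above the separated molecules at M06-2X/def2-TZVP//B3LYP-D3(BJ)/def2-SVP in the gas phase that comes to 27.4 kcal/mol, and the step has a -48.6 kcal/mol reaction energy in electronic energy between the separate, relaxed molecules of the two sides at M06-2X/def2-TZVP//B3LYP-D3(BJ)/def2-SVP in the gas phase. Going from B3LYP-D3(BJ)/def2-SVP to M06-2X/def2-TZVP//B3LYP-D3(BJ)/def2-SVP, in electronic energy in the gas phase, raises the barrier, counted from the separated molecules, by 10.5 kcal/mol.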